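`Cl[C:2]([CH:6]=[CH2:4])=[CH2:9].O=C/[CH:8]=[CH:1]/C(F)(F)F`

Let us start with the ring of six reacting atoms at the saddle point and walk round it: C1, C8, C9, C2, C6, C4, and back to C1. Four of them belong to the diene `C=CC(=C)Cl`, which we draw with labels as `Cl[C:2]([CH:6]=[CH2:4])=[CH2:9]`; the chlorine stands on C2. The other two come from `O=C/C=C/C(F)(F)F`, labelled `O=C/[CH:8]=[CH:1]/C(F)(F)F`, where C8 bears the aldehyde group and C1 bears the trifluoromethyl group.

Now the bonds. C4-C1 forms and C9-C8 forms, and with these two the six-membered carbocycle of `O=C[C@@H:8]1[CH2:9][C:2](Cl)=[CH:6][CH2:4][C@H:1]1C(F)(F)F` is there. C4-C6 drops to a single bond, C2-C9 drops to a single bond, and so does C1-C8. C6-C2 rises to a double bond, so the chlorine ends up on the one alkene that is left. The located saddle point is exo, with the diene s-cis.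

The saddle point and the minima on both sides are optimised at B3LYP-D3(BJ)/def2-SVP; every other level we write down is a single point on those geometries. Here is what we leave open on the board. How high is the barrier at the geometry's own level? What do the two other levels give for it? What does each of them give for the reaction energy? Which way, and by how much, does each differ from the geometry's own level?

Our convention for the board: energies are given in electronic energy at B3LYP-D3(BJ)/def2-SVP in the gas phase, unless something else is named, and a barrier is counted from the separated molecules.

The barriers come in one line: on the geometries optimised at B3LYP-D3(BJ)/def2-SVP, the saddle point's and those of the minima on both sides, the barrier in electronic energy above the separated molecules in the gas phase comes to 7.3 kcal/mol at B3LYP-D3(BJ)/def2-SVP, 11.4 kcal/mol at M06-2X/6-311+G(d,p) and 13.8 kcal/mol at M06-2X/def2-TZVP.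

Next the reaction energies, in the same order of levels. At the geometry's own level we have a reaction energy of -50.5 kcal/mol in electronic energy between the separate, relaxed molecules of the two sides at B3LYP-D3(BJ)/def2-SVP in the gas phase. The first single point yields a reaction energy of -51.8 kcal/mol in electronic energy between the separate, relaxed molecules of the two sides at M06-2X/6-311+G(d,p)//B3LYP-D3(BJ)/def2-SVP in the gas phase. The second single point yields a reaction energy of -48.8 kcal/mol in electronic energy between the separate, relaxed molecules of the two sides at M06-2X/def2-TZVP//B3LYP-D3(BJ)/def2-SVP in the gas phase.

That leaves the shifts of the barrier against the geometry's own level. For the first of the two single-point levels, in electronic energy in the gas phase, the change from B3LYP-D3(BJ)/def2-SVP to M06-2X/6-311+G(d,p)//B3LYP-D3(BJ)/def2-SVP raises the barrier, counted from the separated molecules, by 4.1 kcal/mol. For the second, in electronic energy in the gas phase, the change from B3LYP-D3(BJ)/def2-SVP to M06-2X/def2-TZVP//B3LYP-D3(BJ)/def2-SVP raises the barrier, counted from the separated molecules, by 6.5 kcal/mol.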